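In `CC[CH:2]=[N+:1]=[N-:9].C/[CH:7]=[CH:8]\C=O>>CC[C@H:2]1[N:1]=[N:9][C@@H:7](C)[C@H:8]1C=O`, an ethyl group and one hydrogen sit on C2, the carbon end of the diazo unit, which is bonded to N1, and N1 in turn to the terminal N9; on the alkene, C7 bears a methyl group and C8 an aldehyde group, each beside one hydrogen, and the drawing places these two groups cis across the double bond C8-C7.

As drawn, from left to right, this step is a 1,3-dipolar cycloaddition of a diazo compound to an alkene.

The diazo compound carries a formal positive charge on N1 and a formal negative charge on N9. The alkene is an unsaturated aldehyde, with the carbonyl carbon bonded directly to C8. The product carries no formal charge: it is a ring of five atoms, C2, N1, N9, C7 and C8, with a double bond between N1 and N9. Two bonds are new on the product side: C2-C8 forms between the carbon end of the diazo compound and the alkene carbon bearing the aldehyde group, and N9-C7 forms between the terminal nitrogen and the alkene carbon bearing the methyl group. The double bond C2-N1 drops to a single bond, and the double bond C8-C7 drops to a single bond. C2, C7 and C8 each bear one hydrogen in the product and are drawn with a defined configuration.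

Electronic energies in the gas phase are used throughout; each reaction energy is taken between the separate, relaxed molecules of the two sides; one set of geometries, optimised at B3LYP-D3(BJ)/def2-SVP, serves both levels. At M06-2X/def2-TZVP this step's reaction energy is -35.5 kcal/mol; at ωB97M-V/def2-TZVP it is -39.1 kcal/mol, a shift of -3.6 kcal/mol. In this class, with 719 steps counted, the same change of level shifts the reaction energy by -4.3 kcal/mol in the median, by -4.9 kcal/mol to -3.6 kcal/mol in eight of ten; this step, one of those counted, lies at the upper end of that span. As to a further step of the class, take 4.3 kcal/mol off its reaction energy at M06-2X/def2-TZVP to estimate the one at ωB97M-V/def2-TZVP; the margin is 0.7 kcal/mol, as far as that span reaches from the median; such a margin covers the move from one level to the other and says nothing of the error left at the second. This step by the rule: -35.5 kcal/mol less 4.3 kcal/mol comes to -39.8 kcal/mol, where ωB97M-V/def2-TZVP gives -39.1 kcal/mol; the difference, 0.7 kcal/mol, is inside the margin.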